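In `COC(=O)C[C:4]#[N+:3][S-:2].C[C:5](C=O)=[CH2:7]>>COC(=O)C[C:4]1=[N:3][S:2][C@:5](C)(C=O)[CH2:7]1`, two bonds have to be made, C4-C7 and S2-C5, and none is drawn as broken outright: C4-N3, a triple bond on the left, is a double bond on the right, and C7-C5, a double bond on the left, drops to a single bond.

The step drawn here, read from left to right, is a 1,3-dipolar cycloaddition of a nitrile sulfide to an alkene.

Take the two partners in turn. In `COC(=O)C[C:4]#[N+:3][S-:2]` a chain runs from the methyl ester group through a methylene carbon to C4, C4 is triple-bonded to N3, and N3 carries S2 on its other side; N3 bears the formal positive charge and S2 the formal negative one. In `[CH2:7]=[C:5](C)C=O` C5 carries a methyl group and a formyl group and is double-bonded to C7, a methylene end. The three-atom unit of C4, N3 and S2 thus meets the alkene with both of its ends: C4 bonds to the methylene end C7, and S2 bonds to the substituted carbon C5. The product, `COC(=O)C[C:4]1=[N:3][S:2][C@:5](C)(C=O)[CH2:7]1`, holds a five-membered ring. In it the methyl and formyl groups stand on C5, and the chain with the ester group stands on C4.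

What the structures leave open can be put as three questions. Where on the path does the transition state lie? How high is the barrier? Do the two new bonds change together or one after the other?

Following the path calls for two conventions. What follows is electronic energy at B3LYP-D3(BJ)/def2-SVP in the gas phase wherever nothing else is named, with each barrier counted from the complex of the two partners. By bond order is meant the Wiberg bond order in the IAO basis.

The atoms to watch are C4 and C7 on the one side, S2 and C5 on the other, each pair with its distance and its bond order. In the calculation, at 25% of the stretch of the path in which the bonds change the electronic energy at B3LYP-D3(BJ)/def2-SVP in the gas phase is 9.3 kcal/mol above the complex of the two partners, with C4-C7 at 2.21 Å (bond order 0.29), S2-C5 at 2.90 Å (0.16).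

Now the position of the saddle point on the path. The transition state comes at 25% of the stretch of the path in which the bonds change, and judged by how far the bond changes have come, the transition state is early.

The height of the saddle point is the next thing to ask about. The step carries a barrier of 9.3 kcal/mol in electronic energy above the complex of the two partners at B3LYP-D3(BJ)/def2-SVP in the gas phase. Beside it stands a barrier of 13.6 kcal/mol in electronic energy above the complex of the two partners at ωB97M-V/def2-TZVP//B3LYP-D3(BJ)/def2-SVP in the gas phase.

What remains to look at is the sequence of the two new bonds. C4-C7 is half changed at 36% of the stretch of the path in which the bonds change, and S2-C5 is half changed at 55% of that stretch. Along the path S2-C5 lags behind C4-C7. As for the number of stages, along the path the bonds change in one stage.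

The same two atom pairs are then to be looked at towards the close of the stretch, where the ring atoms C4, N3, S2, C5 and C7 are the ones to watch. Here, at 97% of the stretch of the path in which the bonds change the electronic energy at B3LYP-D3(BJ)/def2-SVP in the gas phase is 29.0 kcal/mol below the complex of the two partners, with C4-C7 at 1.52 Å (bond order 0.98), S2-C5 at 2.11 Å (0.79).

The point at 97% of that stretch is not the path's end: its energy stands 6.9 kcal/mol above the minimum at the product end of the path. The calculation gives a reaction energy in electronic energy between the minima at the two ends of the path at B3LYP-D3(BJ)/def2-SVP in the gas phase that comes to -35.9 kcal/mol. B3LYP-D3(BJ)/def2-SVP puts this step's reaction energy too high: on the same geometries ωB97M-V/def2-TZVP gives -45.2 kcal/mol.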